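What can be read from `c1cc2c(cc1)c([C:1](c1c[nH]cn1)=[CH2:6])ccc2.C[N:4]([CH2:8])C>>c12cccc([C:1]([CH2:6][CH2:8][N:4](C)C)c3c[nH]cn3)c1cccc2` alone? The forecaster reasoned that the dimethylaminomethyl radical should be strongly nucleophilic, because the nitrogen lone pair should raise the energy of the singly occupied orbital on C8. The drawing shows an addition of a carbon radical at the methylene end of a vinyl arene.

What has to be known about the two sides? In the drawn product C6-C8 is a new bond and C6-C1 becomes a single bond, and the unpaired electron stands on C1. The forecaster expected the imidazole ring and the naphthyl group to stabilise that radical. The forecaster pictured the naphthyl ring twisted by its peri hydrogen, and it thought the imidazole ring would carry much of the stabilisation. A new sigma bond in place of a pi bond should make the step strongly exergonic. The transition state should then be early, with C6-C8 long.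

What might hold the barrier up? The polar match was expected to be only moderate, since the alkene would be electron-rich rather than acceptor-substituted. The aryl groups should still lower its lowest empty orbital. The forecaster judged that the radical would give up some of its amino stabilisation at an intrinsic cost. The forecaster argued that the attraction between the partners would be partly given up at the saddle point. It reasoned that the pair would keep more entropy than the tighter transition state, so the free energy barrier should exceed the bare electronic one.

Before any number can be weighed, one thing must be fixed: numbers mean gas-phase free energy (298 K and 1 atm, low modes after Grimme), measured from the complex of both partners. Energies and coordinates stem from OrbMol v2, which is a neural network potential.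

How high is the climb? The calculation arrives at a barrier that comes to 8.1 kcal/mol. The blind guess of 7.0 kcal/mol for the barrier ended up 1.1 kcal/mol too low. The barrier is counted from a single conformer and arrangement of the partners, and a lower one is not ruled out.

What of the overall energy balance? The step comes with a reaction energy of -18.2 kcal/mol between the path's two minima.

Which lengths must be checked next? The alkene bond appears as C6-C1 measuring 1.33 Å at the path's reactant end, C6-C1 measuring 1.36 Å at the saddle point and C6-C1 measuring 1.50 Å at the product end. And what of the nitrogen on the radical carbon? Here one finds an N4-C8 distance of 1.38 Å at the reactant end of the path, N4-C8 measuring 1.38 Å at the transition state and N4-C8 measuring 1.45 Å at the product end of the path.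

What remains to be asked about is the new bond itself. For scale, the optimised structure shows a C6-C8 distance of 1.55 Å at the end of the path. The saddle point shows C6-C8 measuring 2.31 Å at the saddle point. The forecast of 2.35 Å for C6-C8 turned out 0.04 Å too long. The potential stands in for ωB97M-V/def2-TZVPD.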